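Trace the reaction below along its path, and state where its transition state lies, how high its barrier stands and how its two new bonds change relative to each other.

The answer starts at the reactant end, with the two molecules as drawn: `C/[N+:2]([O-:6])=[CH:5]/c1cccs1.CO[CH:8]=[CH2:3]>>CO[C@H:8]1[C@H:5](c2cccs2)[N:2](C)[O:6][CH2:3]1`. The step drawn here, read from left to right, is a 1,3-dipolar cycloaddition of a nitrone to an alkene.

In the reactant bearing the thiophene ring, N2 carries a methyl group and O6, and a double bond joins it to C5. N2 has a formal positive charge and O6 a formal negative charge. C5 carries one hydrogen and the thiophene ring, attached through the ring carbon next to sulfur. In the other reactant, a double bond joins C8 and C3. C8 carries the methoxy group, and C3 is the methylene end.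

Two bonds form, C5-C8 and O6-C3. Each joins an end of the chain C5, N2, O6 to a carbon of the other reactant, so a ring closes. The drawn product holds a ring of five atoms, and its nitrogen and oxygen are neighbours. C5-N2 drops to a single bond, and C8-C3 drops to a single bond. The formal charges on N2 and O6 are gone in the drawn product, where N2 still carries its methyl group.

What stays open is how the path runs between these two ends. Here the level is B3LYP-D3(BJ)/def2-SVP in the gas phase, energies are told in electronic energy and a barrier is measured from the complex of the two partners, save where something else is named. Bond orders are Wiberg bond orders in the IAO basis.

The atoms to watch are C5, C8, O6 and C3: 25% of the way along the stretch of the path in which the bonds change, the electronic energy at B3LYP-D3(BJ)/def2-SVP in the gas phase lies 15.7 kcal/mol above the complex of the two partners; C5-C8 measures 2.42 Å (bond order 0.14), O6-C3 measures 2.24 Å (0.17).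

Where does the transition state lie? The transition state is reached at 51% of the stretch of the path in which the bonds change. Judged by how far the bond changes have come at the transition state, 44% on average (under 40% early, over 60% late), the transition state is central; the per cent of the stretch says where it lies on the way, which is another measure.

How high is that transition state? The calculation gives a 22.0 kcal/mol barrier at B3LYP-D3(BJ)/def2-SVP in the gas phase, in electronic energy, above the complex of the two partners. Beside it stands a 24.3 kcal/mol barrier at ωB97M-V/def2-TZVP//B3LYP-D3(BJ)/def2-SVP in the gas phase, in electronic energy, above the complex of the two partners.

Do C5-C8 and O6-C3 change together, or one after the other? Along the path O6-C3 and C5-C8 change together. And which of the two has come further at the transition state? At the transition state, O6-C3 and C5-C8 are about equally far along.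

The two bonds to read once more are C5-C8 and O6-C3: 96% of the way along the stretch of the path in which the bonds change, the electronic energy at B3LYP-D3(BJ)/def2-SVP in the gas phase lies 3.8 kcal/mol below the complex of the two partners; C5-C8 measures 1.68 Å (bond order 0.87), O6-C3 measures 1.56 Å (0.88).

The point at 96% of that stretch is not the path's end: its energy stands 7.3 kcal/mol above the minimum at the product end of the path. The step as a whole has a -11.1 kcal/mol reaction energy at B3LYP-D3(BJ)/def2-SVP in the gas phase, in electronic energy, between the minima at the two ends of the path.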